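Notes to self on the rearrangement of `C=CO[C@@H](C=C)c1cccc(C#N)c1` to `N#Cc1cccc(/C=C/CCC=O)c1`. The forecaster could see the two drawn structures, the labels and which bonds change. It saw nothing from the calculation: no geometry, no energy, no bond order.

What the drawings say by themselves. With labels the reactant is `N#Cc1cccc([C@@H:8]([O:2][CH:1]=[CH2:6])[CH:3]=[CH2:4])c1`. O2 links the vinyl group C1, C6 to C8, and C8 also carries the aryl ring and the vinyl group C3, C4. The cyano group sits meta to C8 on that ring. In the product C6-C4 is a new bond and O2-C8 is lost. C1-O2 rises to a double bond, and C8-C3 rises to a double bond as well. C6-C1 drops to a single bond, and so does C3-C4, which drops to a single bond. The reacting atoms O2, C1, C6, C4, C3 and C8 close a ring of six atoms at the transition state, and its shape is a chair.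

Now the forecast. The forecaster reasoned that breaking of the carbon-oxygen bond would run in front of the making of the carbon-carbon bond. It argued that C8 is benzylic and allylic at once, so positive character there should be stabilised. It also expected conjugation between the ring and the new double bond to develop while the bond breaks. Both effects, the forecaster thought, would stretch the breaking bond while the forming bond stays long, and both should bring the barrier below that of an allyl vinyl ether with no substituents. The meta cyano group was expected to pull electrons inductively only, and the forecaster judged that this would offset part of the aryl help. On the position of the transition state, the forecaster concluded that the progress in breaking and the lag in forming would balance out.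

On to the calculation, geometry first. For the forming bond the optimised saddle point has a C6-C4 distance of 2.49 Å at the transition state, against a C6-C4 distance of 1.54 Å at the product end of the path. The blind forecast of 2.30 Å for C6-C4 at the transition state was 0.19 Å too short. The breaking bond starts with an O2-C8 distance of 1.42 Å at the reactant end of the path and the saddle point shows an O2-C8 distance of 1.94 Å at the transition state. About this second length: the forecast of 2.02 Å for O2-C8 was 0.08 Å too long, which counts as a hit.

How far along are the bonds? A convention for my later reading: the charges are IAO charges and the bond orders are of Wiberg's kind, in the IAO basis, at B3LYP-D3(BJ)/def2-SVP. In these terms O2-C8 has covered 56% of the way to its product bond order at the transition state, and C6-C4 has covered 25% of the way to its product bond order. Over both, the two forming and breaking bonds have made 40% of their change in bond order on average. As for where the saddle point lies, the blind forecast that the transition state would be central holds: this is a central transition state.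

Energies come next, and here energies are given in free energy (harmonic, 1 atm) at ωB97M-V/def2-TZVP//B3LYP-D3(BJ)/def2-SVP in the gas phase, unless something else is named, and a barrier is counted from the minimum at the reactant end of the path. The step ends with a reaction energy of -20.0 kcal/mol in free energy (harmonic, 1 atm) between the minima at the two ends of the path at ωB97M-V/def2-TZVP//B3LYP-D3(BJ)/def2-SVP in the gas phase. The climb comes out as a barrier of 29.4 kcal/mol in free energy (harmonic, 1 atm) above the minimum at the reactant end of the path at ωB97M-V/def2-TZVP//B3LYP-D3(BJ)/def2-SVP in the gas phase. On the height, the blind forecast of 27.0 kcal/mol for the barrier in free energy (harmonic, 1 atm) above the minimum at the reactant end of the path at ωB97M-V/def2-TZVP//B3LYP-D3(BJ)/def2-SVP in the gas phase was 2.4 kcal/mol too low.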